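Notes to self on one silyl step: `C[C:7](=[O:3])[N:2](C)[Si:4](C)(C)CC#N>>C/[C:7]([O:3][Si:4](C)(C)CC#N)=[N:2]\C`.

The forecaster's first thought was that silicon would migrate across the three-atom amide unit from N2 to O3. The step drawn here, read from left to right, is a 1,3-shift of a silyl group from nitrogen to oxygen.

Read the drawing before going on. On the left, Si4 is bonded to N2, and C7 carries O3 as a carbonyl oxygen, a methyl group and N2. N2 also has a methyl group of its own. Si4 has two methyl groups and a cyanomethyl group, and these stay in place on both sides. On the right, Si4 is bonded to O3 and N2 is double-bonded to C7. So Si4-O3 forms and Si4-N2 breaks in the same step, N2-C7 rises to a double bond, and C7-O3 drops to a single bond.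

The forecaster pictured silicon bound to N2 and O3 at once in the transition state, and it expected silicon to become pentacoordinate there. The forecaster reasoned that the amide was already delocalized, so the carbon-oxygen bond would only have to lengthen slightly while the carbon-nitrogen bond would tighten. The heavy-atom framework should then change little, with the motion mostly a pivot of the silyl group from one heteroatom to the other. The two methyl groups on silicon should play no real part. The forecaster argued that the cyanomethyl group should make silicon more Lewis acidic, and that this would stabilize the hypervalent transition state. That should pull the barrier somewhat below what it expected for a silyl shift of this type. Both silicon-heteroatom bonds should be considerably stretched at the transition state. The forecaster reasoned that silicon would prefer oxygen, so the breaking Si4-N2 should be a bit longer than the forming Si4-O3. The forecaster judged the step to be close to thermoneutral and symmetric in character, so the transition state should lie about midway between reactant and product.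

Now the calculation, starting from the saddle point itself, which has a single imaginary frequency of 150i cm-1. The path runs in two stages through a single transition state, with no minimum between them.

Take the nitrogen side. The path opens with an Si4-N2 distance of 1.80 Å at the reactant end of the path, and the saddle point has an Si4-N2 distance of 2.04 Å at the transition state. The forecast of 2.08 Å for Si4-N2 came out 0.04 Å too long, which counts as a hit.

Across on the oxygen side, the optimised structure has an Si4-O3 distance of 1.94 Å. The forecast of 2.02 Å for Si4-O3 came out 0.08 Å too long, which counts as a hit. At the other end stands an Si4-O3 distance of 1.72 Å at the product end of the path.

Energies next. The level is ωB97M-V/def2-TZVP//B3LYP-D3(BJ)/def2-SVP in the gas phase and the energies are given in enthalpy, unless something else is named; a barrier is counted from the reactant at its lowest located minimum. The overall balance comes out as a 3.1 kcal/mol reaction energy in enthalpy between the separate, relaxed molecules of the two sides at ωB97M-V/def2-TZVP//B3LYP-D3(BJ)/def2-SVP in the gas phase. The climb itself comes out as a 12.8 kcal/mol barrier in enthalpy above the reactant at its lowest located minimum at ωB97M-V/def2-TZVP//B3LYP-D3(BJ)/def2-SVP in the gas phase. The blind forecast of 21.0 kcal/mol for the barrier in enthalpy above the reactant at its lowest located minimum at ωB97M-V/def2-TZVP//B3LYP-D3(BJ)/def2-SVP in the gas phase came out 8.2 kcal/mol too high.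

Back to the saddle point for its electronic look. The bond orders are of Wiberg's kind, in the IAO basis and the charges are IAO charges, at B3LYP-D3(BJ)/def2-SVP. The two bonds on silicon show Si4-O3 with a bond order of 0.45 at the transition state and Si4-N2 with a bond order of 0.46. Inside the amide unit, the same structure has N2-C7 with a bond order of 1.56 and C7-O3 with a bond order of 1.27. The charge on the migrating atom appears as 1.21 e on Si4 at the reactant end of the path and 1.23 e on Si4 at the transition state. The atom it leaves shows -0.44 e on N2 at the reactant end of the path and -0.34 e on N2 at the transition state. The atom it goes to shows -0.51 e on O3 at the reactant end of the path and -0.55 e on O3 at the transition state.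

Of the stretching of the two forming and breaking bonds in the imaginary mode, Si4-O3 makes up 49%.

How far have the two bonds come? Si4-O3 has covered 60% of the way to its product bond order at the transition state, and Si4-N2 has covered 45% of the way to its product bond order. The two forming and breaking bonds have made 52% of their change in bond order on average. The blind forecast that the transition state would be central holds: the transition state is central.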